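`O=[c:3]1[o:6][c:4](-c2ccc(Cl)cc2)[n:5][s:7]1>>O=[C:3]=[O:6].Clc1ccc([C:4]#[N+:5][S-:7])cc1`

`O=[c:3]1[o:6][c:4](C2CC2)[n:5][s:7]1>>O=[C:3]=[O:6].C1CC1[C:4]#[N+:5][S-:7]`

Read from left to right, both reactions drawn here are of one class: each is a loss of carbon dioxide from a 1,3,4-oxathiazol-2-one to a nitrile sulfide.

The ring and what happens to it stay the same in the 4-chlorophenyl member and the cyclopropyl member. Each reactant is a five-membered ring of two carbons, one oxygen, one nitrogen and one sulfur, with a carbonyl oxygen outside the ring. Going round: C3 carries the carbonyl oxygen and is bonded to O6 and S7, O6 is bonded to C4, C4 to N5, and N5 to S7. Two ring bonds break, C4-O6 and S7-C3, and the drawing shows no new bond between atoms that start apart. C3-O6 rises to a double bond, giving carbon dioxide from C3, O6 and the carbonyl oxygen. C4-N5 is drawn as a triple bond in the other product, a nitrile sulfide in which N5 stays bonded to S7, with a formal plus charge on N5 and a formal minus charge on S7. The one group that is changed sits directly on C4, an atom of the breaking C4-O6 bond, and it stays on C4 in the nitrile sulfide. The 4-chlorophenyl member has a benzene ring there, with chlorine at the para position; the cyclopropyl member has a three-membered carbon ring.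

Electronic energy and the level B3LYP-D3(BJ)/def2-SVP apply to every barrier here; the energies in both media rest on the geometries optimised in the gas phase; no lower barrier is named where the two lie within 1.0 kcal/mol; a barrier means, for both members, the height above the reactant at its lowest located minimum.

In the gas phase one finds a barrier of 34.2 kcal/mol for the 4-chlorophenyl member and of 34.1 kcal/mol for the cyclopropyl member: the two lie 0.1 kcal/mol apart, too close to call.

The barriers in a conductor-like polarizable continuum model of toluene are 33.7 kcal/mol for the 4-chlorophenyl member and 32.4 kcal/mol for the cyclopropyl member; between the two lies a gap of 1.3 kcal/mol, the cyclopropyl member being the lower.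

Between the gas phase and the conductor-like model of toluene the two barriers move by -0.5 kcal/mol (the 4-chlorophenyl member) and -1.7 kcal/mol (the cyclopropyl member); the gap, the cyclopropyl member's barrier less the 4-chlorophenyl member's, goes from -0.1 kcal/mol to -1.3 kcal/mol: a move of 1.2 kcal/mol.

Across 189 counted pairs of 157 reactions in this class, the same change of medium moves a barrier by 0.5 kcal/mol in the median and a pair's gap by 0.3 kcal/mol, sizes without sign; eight of ten gaps move by 0.6 kcal/mol or less; taken over the 73 pairs whose gap is called in the gas phase: the same order in the conductor-like model of toluene in 63, the other order in none, too close to call in 10; the class's count takes in this pair too.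

With a further pair of the class in view, the gap in the gas phase carries over to the conductor-like model of toluene as it is, within 0.6 kcal/mol in eight cases of ten; a barrier by itself moves by 0.5 kcal/mol in the median, more than a gap (0.3 kcal/mol) but less than twice as far; the 0.6 kcal/mol comes from the spread of the gaps' moves and says nothing of the error of the continuum model.

This pair's own move of the gap, 1.2 kcal/mol, lies beyond the 0.6 kcal/mol that covers eight cases of ten; in the gas phase the two are too close to call; in the conductor-like model of toluene the cyclopropyl member has the lower barrier.

How often such an estimate holds was counted on some computed cases of the class; for further cases it may hold less often.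

With the geometries unchanged, a better level, ωB97M-V/def2-TZVP, gives gas-phase barriers of 42.0 kcal/mol for the 4-chlorophenyl member and 40.0 kcal/mol for the cyclopropyl member. By those values the cyclopropyl member has the lower barrier.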